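Start with the alkene, `CC(=O)O[C:4]1=[CH:1]CCCC1`. C4 carries the oxygen of an ester group, and C1, its partner in the double bond, carries one hydrogen. C1 and C4 belong to a ring of six carbons, and the other four ring carbons are methylene groups. In the other reactant, `[N-:8]=[N+:5]=[O:7]`, N5 stands in the middle, with N8 at one end and O7 at the other.

As drawn, from left to right, this step is a 1,3-dipolar cycloaddition of nitrous oxide to an alkene.

What changes on the way to `CC(=O)O[C@:4]12CCCC[C@H:1]1[O:7][N:5]=[N:8]2`? O7-C1 and N8-C4 are new bonds, C1-C4 drops to a single bond, and O7-N5 drops to a single bond. At the saddle point the reacting atoms form a ring of five atoms. That saddle point and the minima on both sides were optimised at B3LYP-D3(BJ)/def2-SVP, and every other level named below is a single point on those structures.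

How high is the saddle point, and what energy separates the two sides? What follows is electronic energy at B3LYP-D3(BJ)/def2-SVP in the gas phase wherever nothing else is named, with each barrier counted from the separated molecules. The calculation finds a barrier in electronic energy above the separated molecules at B3LYP-D3(BJ)/def2-SVP in the gas phase that comes to 30.4 kcal/mol. The step as a whole comes out with a reaction energy of -6.7 kcal/mol in electronic energy between the separate, relaxed molecules of the two sides at B3LYP-D3(BJ)/def2-SVP in the gas phase.

What does the dispersion term do to that barrier? At B3LYP-D3(BJ)/def2-SVP, in electronic energy, the D3(BJ) dispersion term lowers the barrier, counted from the separated molecules, by 6.5 kcal/mol.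

What stands at the level with neither that term nor any change of basis set? Here the step has a barrier in electronic energy above the separated molecules at B3LYP/def2-SVP//B3LYP-D3(BJ)/def2-SVP in the gas phase that comes to 36.9 kcal/mol. Its two sides are separated by a reaction energy of -0.3 kcal/mol in electronic energy between the separate, relaxed molecules of the two sides at B3LYP/def2-SVP//B3LYP-D3(BJ)/def2-SVP in the gas phase.

And with another basis set in place of that one? The answer is a barrier in electronic energy above the separated molecules at B3LYP/6-31G(d)//B3LYP-D3(BJ)/def2-SVP in the gas phase that comes to 35.2 kcal/mol. Set against B3LYP-D3(BJ)/def2-SVP, B3LYP/6-31G(d)//B3LYP-D3(BJ)/def2-SVP raises the barrier, counted from the separated molecules, by 4.8 kcal/mol, both in electronic energy in the gas phase. The whole step then carries a reaction energy of -4.2 kcal/mol in electronic energy between the separate, relaxed molecules of the two sides at B3LYP/6-31G(d)//B3LYP-D3(BJ)/def2-SVP in the gas phase.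

Three further levels remain, each with a functional of its own. How does the step look at each of them?

The next one gives a barrier in electronic energy above the separated molecules at M06-2X/6-31G(d)//B3LYP-D3(BJ)/def2-SVP in the gas phase that comes to 33.5 kcal/mol. Set against B3LYP-D3(BJ)/def2-SVP, M06-2X/6-31G(d)//B3LYP-D3(BJ)/def2-SVP raises the barrier, counted from the separated molecules, by 3.1 kcal/mol, both in electronic energy in the gas phase. For the two sides it has a reaction energy of -17.2 kcal/mol in electronic energy between the separate, relaxed molecules of the two sides at M06-2X/6-31G(d)//B3LYP-D3(BJ)/def2-SVP in the gas phase.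

With a triple-zeta basis set comes a barrier in electronic energy above the separated molecules at PBE0-D3(BJ)/def2-TZVP//B3LYP-D3(BJ)/def2-SVP in the gas phase that comes to 34.5 kcal/mol. Set against B3LYP-D3(BJ)/def2-SVP, PBE0-D3(BJ)/def2-TZVP//B3LYP-D3(BJ)/def2-SVP raises the barrier, counted from the separated molecules, by 4.1 kcal/mol, both in electronic energy in the gas phase. The two sides are then separated by a reaction energy of -8.2 kcal/mol in electronic energy between the separate, relaxed molecules of the two sides at PBE0-D3(BJ)/def2-TZVP//B3LYP-D3(BJ)/def2-SVP in the gas phase.

The remaining level has a barrier in electronic energy above the separated molecules at ωB97X-D/def2-TZVP//B3LYP-D3(BJ)/def2-SVP in the gas phase that comes to 40.0 kcal/mol. Set against B3LYP-D3(BJ)/def2-SVP, ωB97X-D/def2-TZVP//B3LYP-D3(BJ)/def2-SVP raises the barrier, counted from the separated molecules, by 9.5 kcal/mol, both in electronic energy in the gas phase. Its account of the whole step is a reaction energy of -5.8 kcal/mol in electronic energy between the separate, relaxed molecules of the two sides at ωB97X-D/def2-TZVP//B3LYP-D3(BJ)/def2-SVP in the gas phase.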